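`[Pd+:6]([c:5]1cc(=O)n(-c2ccc(F)cc2)s1)(<-[P:2](C1CCCCC1)(C1CCCCC1)C1CCCCC1)<-[OH:1][B-:3]1([c:4]2ccc(F)cc2)OCCO1`

Two aryl groups to track: the fluorophenyl ring sits on boron through C4, and the isothiazolone ring sits on palladium through C5. The nitrogen of that isothiazolone carries a second fluorophenyl ring. The whole step, start to end: `[Pd+:6]([c:5]1cc(=O)n(-c2ccc(F)cc2)s1)(<-[P:2](C1CCCCC1)(C1CCCCC1)C1CCCCC1)<-[OH:1][B-:3]1([c:4]2ccc(F)cc2)OCCO1>>[Pd:6](<-[OH:1][B:3]1OCCO1)([c:4]1ccc(F)cc1)(<-[P:2](C1CCCCC1)(C1CCCCC1)C1CCCCC1)[c:5]1cc(=O)n(-c2ccc(F)cc2)s1`

The step is the transmetalation of an aryl boronate to palladium. C4 leaves B3 for Pd6. The origin of the energies and structures is OrbMol v2 (a neural network potential). The drawing leaves it out, but C4 bridges B3 and Pd6 from the start. Pd6 carries tricyclohexylphosphine through P2. In the start drawing, B3 holds C4, O1 and both oxygens of the ethylene glycol ring, and O1 gives its electrons to Pd6. In the end drawing, Pd6 holds C4, C5, P2 and O1, and B3 keeps O1 and both ring oxygens.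

The forecaster began with a cationic palladium in a loose square plane, with the electron-poor C5 opposite O1 and the phosphine opposite C4, and judged that the anionic, tetrahedral boron left a long bond polarised toward carbon, making C4 a good nucleophile for the metal. The forecaster then pictured the step as an intramolecular slide within the ring of Pd6, O1, B3 and C4. Reasoning that the existing contact left little reorganisation, the forecaster counted two main costs, turning the fluoroaryl ring to aim C4 at the metal and placing C4 opposite a strongly donating phosphine that resisted a tight bond, and settled on a modest barrier. For the saddle point, the forecaster imagined C4 bridging both centres, with the forming bond only slightly longer than its final length, the breaking bond clearly stretched, and boron flattening along the way. Looking at the end, the forecaster credited the loss of charge separation, a strong metal-aryl bond and a planar boron helped by its ring oxygens. Against those gains the forecaster set a weakened O1 donor bond, the neutral borate ester being a poor ligand opposite the strong donor C5, and arrived at moderate exothermicity.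

Only this step of the coupling was computed, starting from the bound boronate. Geometry first. Around Pd6, C4 faces P2 and O1 faces C5 in the transition state. Pd6-C4 passes from 2.41 Å at the start to 2.14 Å in the transition state and to 2.04 Å at the end. The guess of 2.22 Å for the forming bond at the transition state lay 0.08 Å too long. C4-B3 moves from 1.64 Å at the start to 2.00 Å at the saddle point. The guess for the breaking bond at the saddle point, 1.90 Å, came out 0.10 Å too short. Now the other atoms around the two centres. Pd6-C5 runs from 1.97 Å at the start to 1.97 Å at the saddle and to 1.96 Å at the end. Pd6-O1 is 2.10 Å at the start and 2.13 Å at the saddle point. B3-O1 passes from 1.56 Å at the start to 1.46 Å at the saddle and to 1.39 Å at the end. The total of the angles between the oxygens at B3 moves from 325° through 342° in the transition structure to 360°. At the saddle point the angle C5-Pd6-C4 comes to 93°; it is 109° at the start and 86° at the end. The potential was built to copy ωB97M-V with def2-TZVPD.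

On to the energies. Barriers count from the first minimum, in gas-phase electronic energy, unless noted. The step needs a climb of 10.8 kcal/mol in electronic energy to the saddle point and shows a barrier of 10.1 kcal/mol in free energy at 298 K, low modes treated after Grimme. One starting conformer underlies the barrier. For the barrier in electronic energy the forecast came to 10.0 kcal/mol, 0.8 kcal/mol too low. The step ends 2.3 kcal/mol below its start in electronic energy. For end minus start in electronic energy the forecast was -14.0 kcal/mol, 11.7 kcal/mol too low. In free energy at 298 K, the end minus the start is -2.8 kcal/mol. The profile also gives 13.1 kcal/mol in electronic energy for the reverse step.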